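The bonds to make and break stand in `C=[CH:4]C.N[N:8](N)[CH:7]=O>>C=[C:4](C)[N:8](N)N.O=[CH2:7]`: H4-C7 forms, C4-N8 forms, C4-H4 breaks and N8-C7 breaks. Sorted by what happens to the bonds, this step stands with steps that start from two molecules, from a public data set, recomputed at one level, in which likewise a carbon-hydrogen bond forms, a carbon-nitrogen bond forms, a carbon-hydrogen bond breaks and a carbon-nitrogen bond breaks. Membership goes by the changing bonds and by which of them share an atom, not by what else the molecules bear; the largest member has 9 non-hydrogen atoms. One molecule is propene, `C=[CH:4]C`, with three carbons in a chain. C4 is the middle carbon: it carries a double bond to the methylene end, a single bond to the methyl group, and the hydrogen H4, its one hydrogen. The other molecule, `N[N:8](N)[CH:7]=O`, has a formyl group on nitrogen. C7 is the formyl carbon and carries a double bond to oxygen, one hydrogen of its own, and N8. N8 carries C7 and two amino groups, and it has no hydrogen on it. Each amino group is a nitrogen with two hydrogens. H4 changes from C4 to C7, and N8 with its two amino groups changes from C7 to C4. At the saddle point, C4, H4, C7 and N8 make up a ring of four atoms. The products are `C=[C:4](C)[N:8](N)N`, with a new carbon-nitrogen bond at C4, and formaldehyde, `[CH2:7]=O`, in which C7 now bears two hydrogens and the oxygen. The two barriers are taken from the separated molecules; one level serves throughout, B3LYP-D3(BJ)/def2-SVP, for geometries and harmonic frequencies too; free energies are for ideal gases at 1 atm each, 298.15 K; in this class two molecules meet at the saddle point. Three terms lead from the electronic barrier to the free energy of activation: zero-point energy, thermal enthalpy, and minus the temperature times the entropy, each as a change. In electronic energy the barrier is 76.0 kcal/mol, in free energy 87.8 kcal/mol: this step's correction comes to +11.8 kcal/mol. At the saddle point the two partners travel and tumble as one body; the free motion that is lost shows in the entropy term, +14.1 kcal/mol by itself. Counted over 60 of the class's steps, the correction has a median of +11.3 kcal/mol; the middle four fifths reach from +8.1 kcal/mol to +12.3 kcal/mol; the step told here lies inside that range. With 11.3 kcal/mol added, the electronic barrier met the barrier in free energy within 3.2 kcal/mol in at least four of five counted steps; the same serves for a further step of the class. 76.0 kcal/mol plus 11.3 kcal/mol makes 87.3 kcal/mol; computed: 87.8 kcal/mol; the gap, 0.5 kcal/mol, lies inside the margin.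

How often such an estimate holds was counted on some computed cases of the class; for further cases it may hold less often.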